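Start with the groups at the reacting atoms, as you can read them off the drawing: `N#C[C:3]#[N+:5][O-:6].O=C1C=C(Cl)C(=O)[CH:4]=[CH:2]1>>N#C[C:3]1=[N:5][O:6][C@@H:4]2C(=O)C(Cl)=CC(=O)[C@H:2]12`. As drawn, from left to right, this step is a 1,3-dipolar cycloaddition of a nitrile oxide to an alkene. What sits on C3, the carbon end of the nitrile oxide? A cyano group. C3 is triply bonded to N5, which carries the formal positive charge, and O6 at the other end carries the formal negative one. Your other molecule is a chlorobenzoquinone, a six-membered ring with two carbonyl groups. And at C2 and C4? Each bears one hydrogen and has a ring carbonyl carbon as a neighbour. Where is the chlorine? It stands on neither reacting carbon: the carbonyl carbon beside C4 has the chlorine-bearing carbon as its other ring neighbour, and the carbonyl carbon beside C2 has a ring carbon with a hydrogen. What is new on the product side? Two bonds form, C3-C2 and O6-C4, and no bond breaks. C2-C4 drops to a single bond, and C3-N5 is drawn there as a double bond. The product is bicyclic: a five-membered ring of C3, N5, O6, C4 and C2 shares C2-C4 with the six-membered ring. C2 and C4 are drawn as stereocentres, each with its hydrogen. The geometries come from B3LYP-D3(BJ)/def2-SVP and stay the same at both levels; electronic energies in the gas phase are used throughout; a reaction energy is the difference between the separate, relaxed molecules of the two sides. At B3LYP-D3(BJ)/def2-SVP this step's reaction energy is -30.3 kcal/mol; at ωB97M-V/def2-TZVP it is -40.8 kcal/mol; that is a shift of -10.5 kcal/mol. Among the 1,539 steps counted for this class, shifts run from -9.6 kcal/mol to -5.8 kcal/mol in eight cases of ten, with a median of -7.2 kcal/mol; this step is among those counted and lies under that span. As to a further step of the class, its reaction energy at B3LYP-D3(BJ)/def2-SVP less 7.2 kcal/mol stands for the one at ωB97M-V/def2-TZVP, with a margin of 2.4 kcal/mol (how far the span above reaches from its median); such a margin covers the move from one level to the other and says nothing of the error left at the second. On this step: -30.3 kcal/mol less 7.2 kcal/mol gives -37.5 kcal/mol, where ωB97M-V/def2-TZVP gives -40.8 kcal/mol; 3.3 kcal/mol apart, outside the margin.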